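Which way round does the ring close when `C[C:2](C)=[N+:3]=[N-:5]` meets `[CH2:8]=[C:6](C)C1CCC1`?

Let us begin with the atoms as drawn. In the first molecule the chain runs C2, N3, N5. C2 carries two methyl groups, N3 bears the formal plus charge, and N5, at the free end, bears the formal minus charge and has no group on it. In the second molecule a double bond joins C6 and C8. C6 carries a methyl group and a cyclobutyl ring, while C8 is a bare methylene end. So each molecule has one end with groups on it and one end without.

Two bonds form on each path, and there are two ways to pair the ends. On the path named substituted carbon at carbon, C2 bonds to C6 and N5 bonds to C8: `C[C:2](C)=[N+:3]=[N-:5].C[C:6](C1CCC1)=[CH2:8]>>C[C:2]1(C)[N:3]=[N:5][CH2:8][C@@:6]1(C)C1CCC1`. On the path named substituted carbon at nitrogen, the partners swap, and C2-C8 and N5-C6 form: `C[C:2](C)=[N+:3]=[N-:5].C[C:6](C1CCC1)=[CH2:8]>>C[C:2]1(C)[N:3]=[N:5][C@@:6](C)(C2CCC2)[CH2:8]1`. The two products are `C[C:2]1(C)[N:3]=[N:5][CH2:8][C@@:6]1(C)C1CCC1` and `C[C:2]1(C)[CH2:8][C@:6](C)(C2CCC2)[N:5]=[N:3]1`, each with a ring of five atoms. On both paths C2-N3 drops to a single bond, and the bond between C6 and C8 drops to a single bond.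

What is open? How far have the new bonds come at each transition state? How high is each barrier? What differs between the two transition states?

We begin with the bonds, and so with the measures: the bond orders are of Wiberg's kind, in the IAO basis and the charges are IAO charges, at B3LYP-D3(BJ)/def2-SVP. Take the pairing of C2 with C6 and of N5 with C8: on average the two forming bonds stand at 35% of their change in bond order at the transition state of the substituted carbon at carbon path. How do those two bonds stand against each other? N5-C8 and C2-C6 are about equally far along at the transition state of the substituted carbon at carbon path. Now take the swapped pairing, C2 with C8 and N5 with C6: on average the two forming bonds stand at 30% of their change in bond order at the transition state of the substituted carbon at nitrogen path. Where do these structures stand on the way from the starting molecules? The transition state is early in both paths.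

Now for the heights. Unless something else is named, an energy here is an electronic energy at ωB97M-V/def2-TZVP on geometries from B3LYP-D3(BJ)/def2-SVP in the gas phase and a barrier is counted from the separated molecules. Set side by side, from the substituted carbon at nitrogen path to the substituted carbon at carbon path the barrier in electronic energy above the separated molecules at ωB97M-V/def2-TZVP//B3LYP-D3(BJ)/def2-SVP in the gas phase goes up by 5.2 kcal/mol, from 12.7 kcal/mol to 17.9 kcal/mol. The substituted carbon at nitrogen path is favoured over the substituted carbon at carbon path, of the paths computed.

What differs at the two transition states? Start with the forming bonds: the mean share of their change in bond order that the two forming bonds have made at the transition state of the substituted carbon at nitrogen path, 30%, and that at the transition state of the substituted carbon at carbon path, 35%, are about the same. How evenly do the two bonds move on each path? The synchronicity at the transition state of the substituted carbon at nitrogen path, 0.90, is smaller than that at the transition state of the substituted carbon at carbon path, 0.99. And the charges on the two ends of `C[C:2](C)=[N+:3]=[N-:5]`? The charge on C2 at the transition state of the substituted carbon at carbon path, 0.02 e, is more negative than that at the transition state of the substituted carbon at nitrogen path, 0.05 e, and the charge on N5 at the transition state of the substituted carbon at carbon path, -0.10 e, is more positive than that at the transition state of the substituted carbon at nitrogen path, -0.13 e. The methylene end of the second molecule shows -0.31 e on C8 at the transition state of the substituted carbon at carbon path and -0.32 e on C8 at the transition state of the substituted carbon at nitrogen path. Its other end shows -0.01 e on C6 at the transition state of the substituted carbon at carbon path and 0.01 e on C6 at the transition state of the substituted carbon at nitrogen path.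

What about the two products? The reaction energy in electronic energy between the separate, relaxed molecules of the two sides at ωB97M-V/def2-TZVP//B3LYP-D3(BJ)/def2-SVP in the gas phase on the substituted carbon at nitrogen path, -45.0 kcal/mol, is lower than that on the substituted carbon at carbon path, -39.4 kcal/mol. A last look at the two barriers: the barrier in electronic energy above the separated molecules at B3LYP-D3(BJ)/def2-SVP in the gas phase on the substituted carbon at nitrogen path, 9.4 kcal/mol, is lower than that on the substituted carbon at carbon path, 14.1 kcal/mol.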